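`C/[N:9]=[N+:4](\C)[N-:1]c1cccc(F)c1.Cl[C:2]#[CH:7]`

Two bonds to make, N9-C7 and N1-C2, in `C/[N:9]=[N+:4](\C)[N-:1]c1cccc(F)c1.Cl[C:2]#[CH:7]>>C[N:9]1[N:4](C)[N:1](c2cccc(F)c2)[C:2](Cl)=[CH:7]1`. Nothing is broken outright: every other change is a bond giving up order, with no atom leaving. The step drawn here, read from left to right, is a 1,3-dipolar cycloaddition of an azimine to an alkyne.

Note to self: keep the partners straight. The azimine is `C/[N:9]=[N+:4](\C)[N-:1]c1cccc(F)c1`, a chain of three nitrogens, read N9, N4, N1. N9 carries a methyl group and is drawn with a double bond to N4. N4 carries the second methyl group and the formal plus charge. N1 carries the formal minus charge and a meta-fluorophenyl group, with the fluorine on the ring position meta to the carbon bonded to N1. The alkyne is `[CH:7]#[C:2]Cl`, chloroacetylene, with a triple bond between C2 and C7. C2 carries the chlorine and C7 carries a hydrogen.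

Now match the ends. N9, with its methyl group, bonds to C7, the carbon with the hydrogen. N1, with its aryl ring, bonds to C2, the carbon with the chlorine. So the four atoms that take on new bonds bear, in turn, a methyl group on N9, the meta-fluorophenyl group on N1, chlorine on C2 and hydrogen on C7. N4 takes on no new bond, and its methyl group stays where it is.

The product is `C[N:9]1[CH:7]=[C:2](Cl)[N:1](c2cccc(F)c2)[N:4]1C`. Walk round its ring: N9, N4, N1, C2, C7, and back to N9. The ring is drawn with five atoms, and all three nitrogens are in it, each keeping its substituent. N9-N4 drops to a single bond. C7-C2 goes from triple as drawn to double as drawn, and that double bond stays in the ring, with the chlorine on C2 and the hydrogen on C7. N4-N1 is drawn single on both sides. The formal charges drawn on N4 and N1 are gone in the product.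

At the saddle point the reacting atoms form a ring of five atoms. The question for this step: how far along its path does that saddle point lie, counted by the two forming bonds, and where does it stand among its own class?

How far a bond has come means the share that it has made of its change in Wiberg bond order between the path's two ends; energies are electronic, at B3LYP-D3(BJ)/def2-SVP, in the gas phase, counted from the complex of the two partners. 17.7 kcal/mol is the barrier, -47.0 kcal/mol the reaction energy. The saddle point has N9-C7 at 2.05 Å (bond order 0.38) and N1-C2 at 2.31 Å (bond order 0.25). 29%: so far, on the mean, the two forming bonds have come at the saddle point; over 158 steps of the class, computed alike, the median is 30%, and the middle eight tenths run from 28% to 32%: this step lies at the lower edge of that span, within a point of its end. Up to a reaction energy of -51.5 kcal/mol, their median, these steps make up the more downhill half, with saddle points at a median of 29%; the other half at 30%: within a point of each other: in this class the two halves do not part; this step is of the less downhill half. Beside two other classes computed alike, from the most downhill on, each with its median reaction energy and the median of how far the bonds have come at its saddle points: this step's class, 158 steps: -51.5 kcal/mol, 30%; a rearrangement of an isocyanide to a nitrile, 195 steps: -19.3 kcal/mol, 61%; a [2+2] cycloreversion of a beta-lactone to a ketene and a carbonyl compound, 143 steps: +25.4 kcal/mol, 62%. Within 2 points of the median of this step's class: there lie eight of ten or more of its steps, and so much a next step of the class has to allow for.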